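Which bonds change in the step `C1(=O)C2[C@H](C(=C(C)NC=2CC(C1)(C)C)C(=O)OCC)c1ccc(cc1)[C:6]#[CH:1].[N:2](=[N+:4]=[N-:3])Cc1ccc(F)cc1>>c1c(ccc(c1)[C@H]1C(=C(NC2CC(CC(C1=2)=O)(C)C)C)C(OCC)=O)-[c:6]1[cH:1][n:2]([n:4][n:3]1)Cc1ccc(cc1)F`, how far have they changed at the saddle point, and how high is its barrier?

C1-N2 and C6-N3 are the two bonds that have to be made. No bond between labelled atoms has to be broken outright: C1 stays joined to C6, N2 to N4, and N4 to N3. Those three links do change in kind as drawn. C1-C6 is a triple bond in the reactant and a ring bond in the product; N2-N4 and N4-N3 are the two double bonds of the azide in the reactant and ring bonds in the product. The product carries a new five-membered ring.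

Now the groups on these atoms. C1 is the terminal carbon of the alkyne and bears one hydrogen, which it keeps in the product. C6 bears a benzene ring, and the para position of that ring carries the stereocentre of the substrate. N2 bears the fluorobenzyl group through its methylene carbon. N4 is the central azide nitrogen, with a formal positive charge, and N3 is the terminal one, with a formal negative charge. The ester and ketone groups of the substrate carry no labelled atoms.

Read left to right, the step is a cycloaddition of an azide to a terminal alkyne that gives the 1,4-triazole. A neural network potential named OrbMol v2 produced structures and energies. The potential was fitted to ωB97M-V with def2-TZVPD. Geometries and energies both carry a correction from a small network taught on related steps at the potential's target DFT level.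

Which of the two new bonds is shorter at the saddle point? C1-N2 at the saddle point, 2.11 Å, is shorter than C6-N3, 2.20 Å.

How far has each bond changed? As for that question, GFN2-xTB supplied charges and Wiberg bond orders. The two new bonds show a bond order of 0.26 for C1-N2 at the saddle and a bond order of 0.25 for C6-N3. The old triple bond shows a bond order of 2.52 for C1-C6. The azide chain shows a bond order of 1.45 for N2-N4 and a bond order of 2.09 for N4-N3.

Which partner gives charge to the other? The substrate has given up electron density at the transition state, and the fluorobenzyl azide has taken up electron density at the saddle point.

And what do the two new bonds look like in the closed ring? The calculation returns C1-N2 of length 1.35 Å in the path's last minimum and a C6-N3 distance of 1.36 Å at the product end.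

That leaves the energies. For this part of the answer, counting starts at the isolated molecules, with gas-phase electronic energy.

How large is the barrier? The step has to surmount a 20.2 kcal/mol barrier. The barrier belongs to one initial conformer.

Where does the step finish? The two sides of the drawn equation are separated by an energy change of -74.9 kcal/mol between the isolated, relaxed molecules of both sides.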